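`O=c1o[cH:4][cH:7][c:5](-c2ccccc2)[cH:3]1.CC(=O)[C:6]#[CH:8]`

Bonds to make and break, by atom label: look for C3-C6 and C4-C8 in the drawing `O=c1o[cH:4][cH:7][c:5](-c2ccccc2)[cH:3]1.CC(=O)[C:6]#[CH:8]>>CC(=O)[C:6]1=[CH:8][C@@H:4]2OC(=O)[C@H:3]1[C:5](c1ccccc1)=[CH:7]2`. As drawn, from left to right, this step is a Diels-Alder reaction of a 2-pyrone with an alkyne.

Left side, first molecule: the pyrone, a six-membered ring of five carbons and one oxygen. Going round from that oxygen, the ring runs C4, C7, C5, C3, then the carbonyl carbon, which closes back onto the oxygen. C4 has one hydrogen and sits beside the ring oxygen. C3 has one hydrogen and sits beside the carbonyl carbon. C7 has one hydrogen, and C5 carries a phenyl group. Second molecule: a small terminal alkyne, with C6 and C8 as its triple-bonded carbons. C6 bears an acetyl group and C8 a hydrogen.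

Right side: one molecule, holding every atom of both partners. C3-C6 forms, joining the acetyl-bearing alkyne carbon to the pyrone carbon beside the carbonyl. C4-C8 forms, joining the hydrogen-bearing alkyne carbon to the pyrone carbon beside the ring oxygen. Nothing breaks outright as drawn: no bonded pair of atoms ends up apart. C6-C8, triple on the left, is double on the right. In the old ring, C3-C5 drops to a single bond, C7-C4 drops to a single bond, and C5-C7 rises to a double bond.

The product is a bicycle: two bridgehead carbons joined by three bridges of two atoms each. C3 and C4 are those bridgeheads, and both carry stereo marks in the product drawing.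

One set of geometries, optimised at B3LYP-D3(BJ)/def2-SVP, serves both levels; a reaction energy is the difference between the separate, relaxed molecules of the two sides; the energies are electronic, in the gas phase. This step's reaction energy reads -44.5 kcal/mol at B3LYP-D3(BJ)/def2-SVP and -36.7 kcal/mol at B3LYP-D3(BJ)/def2-TZVP, a shift of +7.8 kcal/mol. Among the 389 steps counted for this class, the shift has a median of +7.0 kcal/mol, eight of ten from +6.3 kcal/mol to +8.0 kcal/mol; among those counted, this step lies inside that span. With a further step of this class in hand, add 7.0 kcal/mol to the value at B3LYP-D3(BJ)/def2-SVP, and the result estimates its reaction energy at B3LYP-D3(BJ)/def2-TZVP, with a margin of 1.0 kcal/mol (how far the span above reaches from its median); such a margin covers the move from one level to the other and says nothing of the error left at the second. For this step the rule yields -44.5 kcal/mol plus 7.0 kcal/mol, that is -37.5 kcal/mol, against -36.7 kcal/mol at B3LYP-D3(BJ)/def2-TZVP; 0.8 kcal/mol apart, inside the margin. On the same geometries the more reliable ωB97M-V/def2-TZVP gives this step a reaction energy of -45.0 kcal/mol.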